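The forecaster could see the structures, the bonds that change, the level, the medium and the question asked; it could see no number of the calculation. The step before it was `C[C:4](=[O:6])[CH2:2][B:5]1OCCCO1>>C[C:4]([O:6][B:5]1OCCCO1)=[CH2:2]`. The step drawn here, read from left to right, is a 1,3-shift of boron from carbon to oxygen in an alpha-boryl ketone. On the left, the methylene carbon C2 stands between the carbonyl carbon C4 and the boron atom B5, and C4 also bears a methyl group and the oxygen O6. Beside this, the molecule holds a six-membered ring of one boron, two oxygens and three carbons. On the right, B5 is bound to O6 and C4 is doubly bound to C2, with the methyl group still on C4. Read from the drawing, B5-O6 forms and B5-C2 breaks, while C4-O6 drops to a single bond and C2-C4 rises to a double bond.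

The forecaster pictured a cyclic arrangement of B5, C2, C4 and O6 at the transition state. It reasoned that donation from the two ring oxygens would partly fill the empty orbital on B5. It thought that this would weaken the attraction of B5 to O6 and would raise the barrier. It argued that acute angles at B5 and C4 would cost further energy at the transition state. From these two costs the forecaster inferred a figure for the barrier. The forecaster expected B5-C2 to be stretched beyond its normal length at the transition state. It expected B5-O6 to be still longer there than a formed single bond. The forecaster judged that the two partial bonds would be comparably developed. It reasoned that the cyclic arrangement would be fairly symmetric. It concluded that the transition state would be central.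

The question of height comes next. Unless something else is named, an energy here is an electronic energy at ωB97X-D/def2-TZVP on geometries from B3LYP-D3(BJ)/def2-SVP in the gas phase and a barrier is counted from the reactant at its lowest located minimum. For the passage from the left-hand structure to the saddle point, the calculation gives a barrier that comes to 28.8 kcal/mol above the reactant at its lowest located minimum, in electronic energy at ωB97X-D/def2-TZVP//B3LYP-D3(BJ)/def2-SVP in the gas phase. The blind forecast of 27.0 kcal/mol for the barrier in electronic energy above the reactant at its lowest located minimum at ωB97X-D/def2-TZVP//B3LYP-D3(BJ)/def2-SVP in the gas phase was 1.8 kcal/mol too low, which counts as a hit. Between the two ends of the step stands a reaction energy that comes to -7.2 kcal/mol between the reactant and the product, each at its lowest located minimum, in electronic energy at ωB97X-D/def2-TZVP//B3LYP-D3(BJ)/def2-SVP in the gas phase. The path runs in one stage, through a saddle point with a single imaginary frequency of 408i cm-1.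

The geometry of that saddle point is the next matter. The path takes the boron-carbon contact from B5-C2 at 1.58 Å at the reactant end of the path to B5-C2 at 1.82 Å at the transition state. The forecast of 2.05 Å for B5-C2 was 0.23 Å too long. On the oxygen side, the path ends with B5-O6 at 1.37 Å at the product end of the path, and its saddle point carries B5-O6 at 1.58 Å at the transition state. The forecast of 1.75 Å for B5-O6 was 0.17 Å too long. The motion across the saddle point involves both bonds at boron. B5-C2 makes up 76% of the stretching of the two forming and breaking bonds in the imaginary mode, and B5-O6 makes up 24% of the stretching of the two forming and breaking bonds in the imaginary mode.

Lengths alone leave open how much of each bond has changed, and bond orders and charges speak to that. The charges are IAO charges and the bond orders are of Wiberg's kind, in the IAO basis, at B3LYP-D3(BJ)/def2-SVP. The optimised structure has B5-C2 with a bond order of 0.59 at the transition state and B5-O6 with a bond order of 0.65. The backbone between C2 and O6 carries C2-C4 with a bond order of 1.23 and C4-O6 with a bond order of 1.43. Among the charges, boron carries 0.49 e on B5 at the reactant end of the path and then 0.53 e on B5 at the transition state. The methylene carbon carries -0.45 e on C2 at the reactant end of the path and then -0.49 e on C2 at the transition state. The oxygen carries -0.41 e on O6 at the reactant end of the path and then -0.33 e on O6 at the transition state.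

Progress along the two drawn changes can be stated bond by bond. B5-O6 has covered 60% of the way to its product bond order, and B5-C2 has covered 37% of the way to its product bond order. The two forming and breaking bonds have made 49% of their change in bond order on average. The same bond orders give a synchronicity of 0.77 at the transition state. As to the look of the saddle structure, the blind forecast that the transition state would be central holds: the transition state is central.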